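The bonds to be made and broken can be read off this reaction: `C1CC([C:3]2=[CH:5][CH2:7]O[CH2:9]2)C1>>C1CC([c:3]2[cH:5][cH:7]o[cH:9]2)C1.[H][H]`. The step drawn here, read from left to right, is a loss of dihydrogen from a five-membered ring (a 1,4-elimination across the ring). H9-H7 is the one bond that forms, and C9-H9 and C7-H7 are the two bonds that break. The step starts from one molecule and gives two.

The reactant, `[CH:5]1=[C:3](C2CCC2)[CH2:9]O[CH2:7]1`, has a five-membered ring of four carbons and one oxygen. The oxygen is bonded to C9 and to C7, and each of these carbons carries two hydrogens as drawn: H9 and another on C9, H7 and another on C7. C3 and C5 complete the ring and are joined by its one double bond. C9 is bonded to C3, and C7 is bonded to C5. The two hydrogens that are lost from the ring therefore stand on the two carbons flanking the oxygen, with the oxygen between them on one side and C3 and C5 between them on the other. C5 bears one hydrogen. C3 bears none; it carries the cyclobutyl group, a four-membered carbon ring attached through a single bond. No atom in the drawing carries a formal charge.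

H9 and H7 sit on different carbons in the reactant and are bonded to each other in `[H][H]`. In the furan `[cH:7]1[cH:5][c:3](C2CCC2)[cH:9]o1`, C9-C3 rises to a double bond, C5-C7 rises to a double bond and C3-C5 drops to a single bond, and C9 and C7 each bear one hydrogen. The ring oxygen keeps its two single bonds, C5 keeps its hydrogen, and the cyclobutyl group stays on C3 with its own ring untouched.

B3LYP-D3(BJ)/def2-SVP, gas phase, for energies, geometries and harmonic frequencies alike; in this class one molecule passes through the saddle point, and both barriers count from the reactant at its lowest located minimum. Vibrations keep half a quantum each even at absolute zero: the zero-point energy; its change on the way to the saddle point goes into the barrier. The barrier goes from 51.5 kcal/mol in electronic energy to 47.1 kcal/mol with zero-point energy: by -4.4 kcal/mol. 159 reactions of the class are counted: their median correction is -4.6 kcal/mol, and four of five run from -5.1 kcal/mol to -4.5 kcal/mol. For a further reaction of the class: its electronic barrier less 4.6 kcal/mol, margin 0.5 kcal/mol: enough in at least four of five counted reactions. Here: 51.5 kcal/mol less 4.6 kcal/mol leaves 46.9 kcal/mol, against 47.1 kcal/mol computed: 0.2 kcal/mol apart, inside the margin.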